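You have one step on the board today, and you start by reading which groups sit on and next to its reacting atoms: `COC(=O)[C@@:6]12[N:2]=[N:4][C@@H:3]([N:11]=[N:10]1)[C:5](C)=[C:8]2SC>>COC(=O)[c:6]1[n:2][n:4][cH:3][c:5](C)[c:8]1SC.[N:11]#[N:10]`. As drawn, from left to right, this step is a retro-Diels-Alder loss of dinitrogen from the bicyclic adduct of an azine and an alkyne.

What sits at C6? The ester group, and the three ring neighbours of that carbon are N2, N10 and C8. And at C3? A hydrogen, with N4, N11 and C5 as ring neighbours. C8, next to C6, carries a methylthio group, and C5, next to C3, carries a methyl group.

How is the reactant built? C6 and C3 are its two bridgeheads, and three bridges of two atoms each link them: N2 and N4, N10 and N11, C8 and C5. Each bridge is drawn with a double bond.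

What stands on the product side? You find two molecules: a pyridazine, whose six-membered ring is closed through C6, N2, N4, C3, C5 and C8, and dinitrogen, made of N10 and N11.

Which bonds are gone? C6-N10 breaks and N11-C3 breaks. Each of the two joins a bridgehead carbon to a nitrogen of one and the same bridge. Which bonds are new? None forms between atoms that were apart: every bond of the two products joins atoms already bonded in the reactant. N10-N11, drawn double in the reactant, is drawn triple in dinitrogen. C6-N2, C6-C8, C3-N4 and C3-C5, drawn single in the reactant, gain double-bond character in the pyridazine ring. N4-N2 and C8-C5, drawn double in the reactant, are delocalised ring bonds in the product.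

The two levels differ in how the energy is computed, not in the structures: the geometries are those of B3LYP-D3(BJ)/def2-SVP; the energies are electronic, in the gas phase; reaction energies are differences between the separate, relaxed molecules of the two sides. From B3LYP/def2-SVP to B3LYP-D3(BJ)/def2-SVP this step's reaction energy goes from -64.1 kcal/mol to -58.7 kcal/mol; that is a shift of +5.4 kcal/mol. In this class, with 44 steps counted, the shift has a median of +5.1 kcal/mol, eight of ten from +5.0 kcal/mol to +5.3 kcal/mol; this step is among those counted and lies over that span. For a further step in this class, its reaction energy at B3LYP/def2-SVP plus 5.1 kcal/mol stands for the one at B3LYP-D3(BJ)/def2-SVP, with a margin of 0.2 kcal/mol (how far that span reaches from its median); it is the shift's spread that the margin measures: how near either level comes to the true value is another matter. This step by the rule: -64.1 kcal/mol plus 5.1 kcal/mol comes to -59.0 kcal/mol; the value computed at B3LYP-D3(BJ)/def2-SVP is -58.7 kcal/mol; the two values lie 0.3 kcal/mol apart, outside the margin.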